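Start with what sits on the reacting atoms: in each partner, one end of the carbon-carbon double bond carries an isopropyl group and a hydrogen, and the other end carries only a doubly bonded oxygen. The reaction as drawn is `CC(C)[CH:4]=[C:8]=O.CC(C)[CH:5]=[C:2]=O>>CC(C)[C@@H:4]1[C:8](=O)[C@@H:5](C(C)C)[C:2]1=O`. As drawn, from left to right, this step is a [2+2] cycloaddition of two ketenes to a cyclobutane-1,3-dione.

Both reactants are the same molecule, and the labels tell the two copies apart. In one copy, C4 bears the isopropyl group and C8 bears the oxygen; in the other, C5 bears the isopropyl group and C2 bears the oxygen. Two bonds form between the copies, C4-C2 and C8-C5, and each joins an isopropyl-bearing carbon of one molecule to the oxygen-bearing carbon of the other. C4-C8 drops to a single bond, and C5-C2 drops to a single bond. What is new in the product is a four-membered carbon ring in which the carbonyl carbons C8 and C2 alternate with C4 and C5, and C4 and C5 are now stereocentres.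

Barriers from the separated molecules, in electronic energy, in the gas phase, on geometries optimised at B3LYP-D3(BJ)/def2-SVP. -6.7 kcal/mol: by so much this step's barrier moves from B3LYP/def2-SVP, 19.5 kcal/mol, to B3LYP-D3(BJ)/def2-SVP, 12.8 kcal/mol. Eight of ten of the 50 steps of its class computed alike show a move between -8.0 kcal/mol and -5.1 kcal/mol, with a median of -6.7 kcal/mol: this step lies inside that span. With the median of the class added, the barrier at B3LYP/def2-SVP met the one at B3LYP-D3(BJ)/def2-SVP within 1.6 kcal/mol in eight of ten or more of the counted steps; the same sum and allowance serve for a next step computed alike. Left as it stands, this step's 19.5 kcal/mol at B3LYP/def2-SVP lies 6.7 kcal/mol from its barrier at B3LYP-D3(BJ)/def2-SVP; once the median is added the distance is 0.0 kcal/mol (the sum: 12.8 kcal/mol): within the allowance. This step is one of the 50 steps counted.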